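`C[C:2]#[N+:5][O-:9].[CH2:7]=[S:3]`

A methyl group sits on C2 of acetonitrile oxide, `C[C:2]#[N+:5][O-:9]`, and that is the one substituent on its chain of C2, N5 and O9. C2 is joined to N5 by a triple bond; N5 carries a positive formal charge and O9 a negative one. The partner is thioformaldehyde, `[CH2:7]=[S:3]`: C7 carries two hydrogens and a double bond to S3, and S3 carries no group at all. Two bonds form as the ends of the chain close onto this partner: C2-S3 forms at the carbon end, and O9-C7 forms at the oxygen end. In the same step C2-N5 drops to a double bond and S3-C7 drops to a single bond, and the formal charges on N5 and O9 disappear. The product, `C[C:2]1=[N:5][O:9][CH2:7][S:3]1`, is a neutral ring of five atoms, in which C2 now bears sulfur and a double bond to nitrogen, and the methylene carbon C7 now stands between oxygen and sulfur.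

The numbers of 34 reactions of our own computing, each, as drawn, a 1,3-dipolar cycloaddition of a nitrile oxide to a thiocarbonyl group, stand together on a card (a summary in numbers, counted over reactions of one class) of this reaction's class; they all pair a nitrile oxide with thioformaldehyde, a thioaldehyde whose thioformyl group stands on a saturated carbon or an aromatic ring, or a thioketone; in all they have 5 to 10 non-hydrogen atoms. Energies are electronic energies at ωB97M-V/def2-TZVP//B3LYP-D3(BJ)/def2-SVP in the gas phase; a barrier counts from the separated molecules. On the card the middle eight tenths of the barriers run from 0.9 kcal/mol to 5.2 kcal/mol, around a median of 2.5 kcal/mol. How far the median of the others carries as an estimate, the members show: left out in turn and given it, they are missed by 1.2 kcal/mol on the mean; for 79% of them it lies within two kcal/mol. This reaction's own estimate, made without it, is 2.6 kcal/mol. This reaction's barrier from the calculation itself is 0.9 kcal/mol. Among the card's barriers this one lies at the lower edge of the span that holds eight of ten, within 0.1 kcal/mol of that end. 1.7 kcal/mol too high: so the estimate came out, a miss larger than the card's mean error of 1.2 kcal/mol. At the saddle point, in eight of ten of the card's reactions C2-S3 measures between 2.45 Å and 2.55 Å; the card's estimate is 2.49 Å, the calculated length 2.49 Å; in eight of ten of the card's reactions O9-C7 measures between 2.28 Å and 2.46 Å; the card's estimate is 2.36 Å, the calculated length 2.26 Å.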